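At the reactant end of the path, the first thing to establish is what is actually drawn, atom by atom. The reaction as drawn is `Clc1c[n:4][c:7]([N:1]=[N+:9]=[N-:8])s1>>Clc1c[n:4]2[n:8][n:9][n:1][c:7]2s1`. As drawn, from left to right, this step is an azide-tetrazole ring closure.

The reactant holds one five-membered ring, with a sulfur, a nitrogen and three carbons in it. Chlorine sits on the ring carbon next to sulfur. C7 lies between the sulfur and N4, and it carries a chain of three nitrogens: N1 is the atom attached to C7, N9 is the middle atom, and N8 is the free end.

What has to change to get from left to right? N4-N8 is the one bond that forms. Nothing breaks as drawn, and every atom of the reactant stays in the product. The product has two five-membered rings that share one bond. The bond they share is C7-N4, and the new ring runs through C7, N1, N9, N8 and N4.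

Bond orders are Wiberg bond orders in the IAO basis. By that measure three other bonds shift their order: C7-N1 goes up, and N9-N8 and C7-N4 go down.

So four questions stand open. Is there any intermediate between the two ends? Where along the stretch of changing bonds does the transition state stand? How much of N4-N8 exists there? And how high is the barrier? Each of these needs an energy or a bond order from the calculation. Unless something else is named, an energy here is an electronic energy at B3LYP-D3(BJ)/def2-SVP in the gas phase, and a barrier is counted from the minimum at the reactant end of the path.

Take the question of an intermediate to begin with. The path runs in one stage. Next comes the place of the transition state. The transition state comes at 50% of the stretch of the path in which the bonds change.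

What is there to look at in the molecule at that place? The gap between N4 and N8 is the thing to watch, as the one new bond. 50% into the stretch of the path in which the bonds change, the electronic energy at B3LYP-D3(BJ)/def2-SVP in the gas phase stands at 24.2 kcal/mol above the minimum at the reactant end of the path; N4-N8 is 1.93 Å long (bond order 0.49).

How high is the barrier, and what does a second calculation make of it? The path's own figure is a barrier in electronic energy above the minimum at the reactant end of the path at B3LYP-D3(BJ)/def2-SVP in the gas phase that comes to 24.2 kcal/mol. Right beside it stands a barrier in electronic energy above the minimum at the reactant end of the path at ωB97M-V/def2-TZVP//B3LYP-D3(BJ)/def2-SVP in the gas phase that comes to 22.0 kcal/mol.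

Do the bonds themselves place the transition state toward either end of the path? Judged by how far the bond changes have come, the transition state is central. And what of the new bond taken on its own? N4-N8 reaches half of its change at 59% of the stretch of the path in which the bonds change.

One more place deserves inspection: a point beyond the transition state, with the same pair of atoms in view. 96% into the stretch of the path in which the bonds change, the electronic energy at B3LYP-D3(BJ)/def2-SVP in the gas phase stands at 11.7 kcal/mol above the minimum at the reactant end of the path; N4-N8 is 1.44 Å long (bond order 1.09). The point at 96% of that stretch is not the path's end: its energy stands 4.5 kcal/mol above the minimum at the product end of the path. The calculation finds a 7.2 kcal/mol reaction energy in electronic energy between the minima at the two ends of the path at B3LYP-D3(BJ)/def2-SVP in the gas phase. With the geometries unchanged, a better level, ωB97M-V/def2-TZVP, gives this step a reaction energy of +0.1 kcal/mol.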